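The step is `C=[C:4]([C:6](C)=O)/[CH:8]=[N:7]/N>>C=[C:4]=[CH:8][N:7](N)[C:6](C)=O`. I start with the bonds. C6-N7 forms and C6-C4 breaks. C6 carries the methyl group and the carbonyl oxygen and stays with both, so the acetyl group moves from C4 to N7. Two further bonds change with it. C4-C8 rises to a double bond. C8-N7 drops to a single bond. C4 keeps its double bond to the methylene carbon, so it ends with two double bonds. N7 ends with three single bonds: to C8, to C6 and to its amino nitrogen. At the saddle point the reacting atoms C4, C8, N7 and C6 form a ring of four atoms.

I fix the geometries now. The saddle point and the minima on both sides were optimised at B3LYP-D3(BJ)/def2-SVP, and each other level is a single point on those same geometries. Two questions stand open. How high is this saddle point above the reactant? How far does that number differ from one level to the next?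

One convention comes ahead of any energy: the level is B3LYP-D3(BJ)/def2-SVP in the gas phase and the energies are given in electronic energy, unless something else is named; a barrier is counted from the minimum at the reactant end of the path. The climb comes out as a barrier in electronic energy above the minimum at the reactant end of the path at B3LYP-D3(BJ)/def2-SVP in the gas phase that comes to 63.7 kcal/mol. Beside that barrier stands a reaction energy in electronic energy between the minima at the two ends of the path at B3LYP-D3(BJ)/def2-SVP in the gas phase that comes to 12.6 kcal/mol.

I take the level without the dispersion term next. The basis set is the same. Here I read a barrier in electronic energy above the minimum at the reactant end of the path at B3LYP/def2-SVP//B3LYP-D3(BJ)/def2-SVP in the gas phase that comes to 64.1 kcal/mol. Its partner is a reaction energy in electronic energy between the minima at the two ends of the path at B3LYP/def2-SVP//B3LYP-D3(BJ)/def2-SVP in the gas phase that comes to 12.7 kcal/mol. What does the dispersion term do to the barrier? At B3LYP-D3(BJ)/def2-SVP, in electronic energy, the D3(BJ) dispersion term moves the barrier, counted from the minimum at the reactant end of the path, by 0.4 kcal/mol, which counts as about the same.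

Then I change functional and basis set at once. The geometries stay as they are. This single point yields a barrier in electronic energy above the minimum at the reactant end of the path at M06-2X/def2-TZVP//B3LYP-D3(BJ)/def2-SVP in the gas phase that comes to 65.0 kcal/mol. The companion figure is a reaction energy in electronic energy between the minima at the two ends of the path at M06-2X/def2-TZVP//B3LYP-D3(BJ)/def2-SVP in the gas phase that comes to 10.1 kcal/mol. How large is the shift against the geometry's own level? In electronic energy in the gas phase, the change from B3LYP-D3(BJ)/def2-SVP to M06-2X/def2-TZVP//B3LYP-D3(BJ)/def2-SVP raises the barrier, counted from the minimum at the reactant end of the path, by 1.3 kcal/mol.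

One level remains, with the same basis set as the one I just left. I write down a barrier in electronic energy above the minimum at the reactant end of the path at ωB97M-V/def2-TZVP//B3LYP-D3(BJ)/def2-SVP in the gas phase that comes to 63.9 kcal/mol. With it goes a reaction energy in electronic energy between the minima at the two ends of the path at ωB97M-V/def2-TZVP//B3LYP-D3(BJ)/def2-SVP in the gas phase that comes to 11.4 kcal/mol. And the shift here? In electronic energy in the gas phase, the change from B3LYP-D3(BJ)/def2-SVP to ωB97M-V/def2-TZVP//B3LYP-D3(BJ)/def2-SVP moves the barrier, counted from the minimum at the reactant end of the path, by 0.1 kcal/mol, which counts as about the same.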